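Start with the groups on the reacting atoms in `C=[C:2](C/[C:4](C)=[C:5](\N)O)[NH2:7]>>C=[C:2]1C[C:4]1(C)[C:5](N)(O)[NH2:7]`: C2 carries the amino group N7 and a double bond to a terminal methylene carbon, C4 carries a methyl group, and C5 carries a hydroxyl group and a second amino group. The bonds that change in this step: a carbon-carbon bond forms, a carbon-nitrogen bond forms, a carbon-nitrogen bond breaks and a carbon-carbon double bond becomes a single bond; the members of its class, steps that start from one molecule, drawn from two public data sets and recomputed here, share this pattern. In the steps of one class the same bonds change and the same ones share an atom; the members have at most 10 non-hydrogen atoms. The reactant is one open chain with two carbon-carbon double bonds, and a single methylene carbon links C2 to C4. C4 and C5 are the two ends of one of these double bonds. In this step N7 changes its carbon: C2-N7 breaks and C5-N7 forms. C4-C2 forms across the methylene carbon of the chain, and C5-C4 drops to a single bond. At the saddle point the reacting atoms C2, C4, C5 and N7 form a ring of four atoms. The product holds a new ring of three carbons, made up of C2, C4 and the chain carbon between them. C2 now bears the ring bond to C4 in place of N7, C4 bears the methyl group and C5 as its two groups outside the ring, and C5 bears the hydroxyl group and two amino groups. Both barriers count from the minimum at the reactant end of the path, at B3LYP-D3(BJ)/def2-SVP in the gas phase, with geometries and harmonic frequencies of that level; in this class one molecule passes through the saddle point. Zero-point energy is what a molecule's vibrations keep at absolute zero; a barrier takes in its change from starting point to saddle point. In electronic energy the barrier is 79.5 kcal/mol, with zero-point energy 77.7 kcal/mol: this step's correction comes to -1.8 kcal/mol. -2.0 kcal/mol is the median correction over 180 of the class's steps, and -3.8 kcal/mol to -1.2 kcal/mol holds four in five of them; the step told here lies inside that range. For a further step of the class: its electronic barrier less 2.0 kcal/mol, margin 1.8 kcal/mol: enough in at least four of five counted steps. Checked on this step itself: 77.5 kcal/mol from the rule, 77.7 kcal/mol from the calculation, a distance of 0.2 kcal/mol, inside the margin.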